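Look first at what sits around the reacting atoms in `C[C@H:1]1[C:4](=[O:8])[CH2:9][CH:3]=[C:6]1Cc1ccccc1>>C/[CH:1]=[C:6](/Cc1ccccc1)[CH:3]=[CH2:9].[C-:4]#[O+:8]`. The carbonyl carbon C4 carries O8 and stands in a five-membered ring between C1, which bears a methyl group, and the methylene carbon C9. C1 is also bonded to C6, which bears a benzyl group and is double-bonded to C3, and C3 is bonded to C9. As drawn, two bonds break, C1-C4 and C9-C4, and O8 leaves with C4. As drawn, from left to right, this step is a cheletropic loss of carbon monoxide from a cyclic ketone to a diene.

The first thing to ask is what this loss has to pay for. The forecaster reasoned that both bonds to C4 must stretch considerably before diene conjugation is established. It expected that stretching to set the height of the barrier. It reasoned that alkyl substitution would ease this somewhat against the parent ring. The forecaster reasoned that two carbon-carbon single bonds would be traded for added carbon-oxygen bond order and diene conjugation. It concluded that this trade would leave the electronic energy uphill.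

So how high is the climb, and counted from where? Barriers are counted from the reactant at its lowest located minimum; unless something else is named they are given in electronic energy, in the gas phase, at ωB97M-V/def2-TZVP//B3LYP-D3(BJ)/def2-SVP. For this saddle point the calculation arrives at a barrier in electronic energy above the reactant at its lowest located minimum at ωB97M-V/def2-TZVP//B3LYP-D3(BJ)/def2-SVP in the gas phase that comes to 60.8 kcal/mol. The blind forecast of 46.0 kcal/mol for the barrier in electronic energy above the reactant at its lowest located minimum at ωB97M-V/def2-TZVP//B3LYP-D3(BJ)/def2-SVP in the gas phase came out 14.8 kcal/mol too low.

Is that height a property of one method alone? The geometries can stay fixed while the energy is worked out anew. Keeping the structures of the saddle point and of the minima on both sides as B3LYP-D3(BJ)/def2-SVP gave them, the barrier in electronic energy above the reactant at its lowest located minimum in the gas phase is 57.4 kcal/mol at B3LYP-D3(BJ)/def2-SVP, 57.4 kcal/mol at B3LYP/6-31G(d), 58.5 kcal/mol at M06-2X/def2-TZVP and 60.8 kcal/mol at ωB97M-V/def2-TZVP. How far does each of the other levels stand from the one that supplied the geometries? In electronic energy in the gas phase, the change from B3LYP-D3(BJ)/def2-SVP to B3LYP/6-31G(d)//B3LYP-D3(BJ)/def2-SVP moves the barrier, counted from the reactant at its lowest located minimum, by 0.0 kcal/mol, which counts as about the same. In electronic energy in the gas phase, the change from B3LYP-D3(BJ)/def2-SVP to M06-2X/def2-TZVP//B3LYP-D3(BJ)/def2-SVP raises the barrier, counted from the reactant at its lowest located minimum, by 1.1 kcal/mol.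

What remains is the end of the path: how much energy does the finished step hold against the reactant? The step carries a 26.1 kcal/mol reaction energy in electronic energy between the minima at the two ends of the path at ωB97M-V/def2-TZVP//B3LYP-D3(BJ)/def2-SVP in the gas phase. The same two minima also show a 29.4 kcal/mol reaction energy in electronic energy between the minima at the two ends of the path at B3LYP-D3(BJ)/def2-SVP in the gas phase. The calculation also reports a 26.6 kcal/mol reaction energy in electronic energy between the separate, relaxed molecules of the two sides at ωB97M-V/def2-TZVP//B3LYP-D3(BJ)/def2-SVP in the gas phase. The blind forecast of 14.0 kcal/mol for the reaction energy in electronic energy between the separate, relaxed molecules of the two sides at ωB97M-V/def2-TZVP//B3LYP-D3(BJ)/def2-SVP in the gas phase came out 12.6 kcal/mol too low.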